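Question: what has to change at the labelled atoms of `C/[N:1]=[C:9](C)/[CH:4]=[C:7](/C)[O:5][C:2](=O)c1cccnc1>>C[N:1](/[C:9](C)=[CH:4]\[C:7](C)=[O:5])[C:2](=O)c1cccnc1`?

N1-C2 has to be made and O5-C2 has to be broken. The step drawn here, read from left to right, is a 1,5-shift of an acyl group from oxygen to nitrogen. The reactant is an enol ester that also contains an imine, and reactant and product are isomers. Its reacting chain has five atoms in the order N1, C9, C4, C7, O5, and N1 and O5 stand at the two ends of that chain. N1 is double-bonded to C9, and C4 is double-bonded to C7. N1, C9 and C7 each bear a methyl group, and C4 bears one hydrogen. O5 links C7 to C2, the carbonyl carbon of the acyl group. C2 carries its own carbonyl oxygen and a pyridine ring, joined through a ring carbon that is separated from the ring nitrogen by one other ring carbon. The product is an amide and a ketone in one molecule, linked through a carbon-carbon double bond. In it, N1 has three single bonds: to its methyl group, to C2 and to C9. Along the chain, N1-C9 drops to a single bond, C9-C4 rises to a double bond, C4-C7 drops to a single bond and C7-O5 rises to a double bond. O5 is the ketone oxygen on C7 in the product. No atom of either molecule carries a formal charge.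

Every structure stays as optimised in the gas phase; a solvent model changes the energy alone; the zero of every barrier is the reactant at its lowest located minimum; the level is B3LYP-D3(BJ)/def2-SVP throughout, and the kind of energy is electronic. For this step the calculation gives a barrier of 5.6 kcal/mol in the gas phase and of 4.2 kcal/mol in a conductor-like polarizable continuum model of toluene: the change of medium shifts the barrier by -1.4 kcal/mol. With 155 steps of this class counted, a median shift of -0.9 kcal/mol is found, and a span of -1.5 kcal/mol to -0.2 kcal/mol for eight of ten; this step belongs to those counted and lies within that span. If a further step of this class is in question, to get the barrier in the conductor-like model of toluene, take 0.9 kcal/mol off the one in the gas phase, plus or minus 0.7 kcal/mol, the span's greatest distance from the median; the margin takes up the spread of the shift: how near a continuum model comes to a real solvent is another matter; more than half of the median shift is margin here (0.7 kcal/mol of 0.9 kcal/mol): the direction carries to a further step, the size much less so. This step's barrier by the rule is 5.6 kcal/mol less 0.9 kcal/mol, which is 4.7 kcal/mol; in the conductor-like model of toluene the calculation finds 4.2 kcal/mol, so that 0.5 kcal/mol lies between the two, inside the margin; the barrier in the gas phase, left as it is, lies 1.4 kcal/mol from the value computed in the conductor-like model of toluene.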